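A: The forecaster saw the structures, the bonds that change, the level and the medium. It saw no number of the calculation.

B: Then show me the structures it had.

A: The reaction as drawn is `COC(=O)[C@H]1[C@H](C(F)(F)F)[C@@H:3]2[N:1]=[N:5][C@@:4]1(C)[N:9]=[N:2]2>>COC(=O)[C@H]1[C@H](C(F)(F)F)[CH:3]=[N:1][N:5]=[C:4]1C.[N:2]#[N:9]`.

B: What kind of step is that?

A: The step drawn here, read from left to right, is a retro-Diels-Alder loss of dinitrogen from the bicyclic adduct of an azine and an alkene.

B: Walk me through the reactant.

A: C3 and C4 are the two bridgeheads. C3 carries a hydrogen and C4 carries a methyl group. Three bridges join them: the pair N1 and N5, the pair N2 and N9, and a pair of carbons. The carbon with the trifluoromethyl group is bonded to C3, and the carbon with the ester group is bonded to C4.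

B: And what has to happen to those bonds?

A: C4-N9 and N2-C3 break, and N2 and N9 leave as dinitrogen. C3-N1 and C4-N5 rise to double bonds and N2-N9 to a triple bond, while N1-N5 drops to a single bond. The ring left behind in the product is six-membered.

B: What did the forecaster make of the look of the transition state?

A: The forecaster reasoned that losing dinitrogen would release a great deal of energy. It concluded that the transition state should be early. Both breaking bonds would be stretched, and the dinitrogen would still be clearly bonded.

B: Did it treat the two ends alike?

A: The forecaster judged that C4-N9 would be a little weaker, because C4 is fully substituted and carries the methyl group. It expected C4-N9 to stretch somewhat further than N2-C3.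

B: And the height of the barrier?

A: The forecaster judged the barrier by comparison with bicyclic azo compounds that lose nitrogen on heating. It expected the ester and trifluoromethyl groups to have only an indirect effect on that barrier.

B: Now the calculation. What are the terms for the energies?

A: Throughout, the level is ωB97M-V/def2-TZVP//B3LYP-D3(BJ)/def2-SVP in the gas phase and the energies are given in free energy (harmonic, 1 M), unless something else is named; a barrier is counted from the reactant at its lowest located minimum. The step as a whole comes with a reaction energy of -50.2 kcal/mol in free energy (harmonic, 1 M) between the separate, relaxed molecules of the two sides at ωB97M-V/def2-TZVP//B3LYP-D3(BJ)/def2-SVP in the gas phase.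

B: How high is the climb on the way there?

A: On the geometries optimised at B3LYP-D3(BJ)/def2-SVP, the saddle point's and those of the minima on both sides, the barrier in free energy (harmonic, 1 M) above the reactant at its lowest located minimum in the gas phase comes to 6.7 kcal/mol at B3LYP-D3(BJ)/def2-SVP, 5.3 kcal/mol at B3LYP-D3(BJ)/def2-TZVP, 8.1 kcal/mol at M06-2X/def2-TZVP, 9.9 kcal/mol at ωB97X-D/6-311+G(d,p) and 9.5 kcal/mol at ωB97M-V/def2-TZVP. The blind forecast of 28.0 kcal/mol for the barrier in free energy (harmonic, 1 M) above the reactant at its lowest located minimum at ωB97M-V/def2-TZVP//B3LYP-D3(BJ)/def2-SVP in the gas phase lies 18.5 kcal/mol over the calculated value.

B: What does a continuum medium do to it?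

A: Going from the gas phase to the SMD (solvation model based on density) continuum model of acetonitrile at B3LYP-D3(BJ)/def2-SVP, in electronic energy, moves the barrier, counted from the reactant at its lowest located minimum, by 0.6 kcal/mol, which counts as about the same. Going from the gas phase to the SMD (solvation model based on density) continuum model of toluene at B3LYP-D3(BJ)/def2-SVP, in electronic energy, moves the barrier, counted from the reactant at its lowest located minimum, by 0.3 kcal/mol, which counts as about the same.

B: Now the geometry of the saddle point. What does its motion look like?

A: The saddle point has a single imaginary frequency of 521i cm-1. C4-N9 makes up 50% of the stretching of the two breaking bonds in the imaginary mode, and N2-C3 makes up 50% of the stretching of the two breaking bonds in the imaginary mode.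

B: Take C4-N9 on its own.

A: The path starts from a C4-N9 distance of 1.49 Å at the reactant end of the path and arrives at a C4-N9 distance of 1.82 Å at the transition state. The forecast of 2.10 Å for C4-N9 is 0.28 Å longer than the calculated value.

B: And N2-C3?

A: Here the stretch runs from an N2-C3 distance of 1.48 Å at the reactant end of the path to an N2-C3 distance of 1.79 Å at the transition state. The forecast of 2.02 Å for N2-C3 is 0.23 Å longer than the calculated value.

B: How do the two compare at the saddle point?

A: C4-N9 at the transition state, 1.82 Å, and N2-C3, 1.79 Å, are about the same.

B: What do the two nitrogens that leave carry along the way?

A: Charges are IAO charges and bond orders are Wiberg bond orders in the IAO basis, at B3LYP-D3(BJ)/def2-SVP. N9 goes from a charge of -0.11 e on N9 at the reactant end of the path to a charge of -0.05 e on N9 at the transition state. N2 goes from a charge of -0.10 e on N2 at the reactant end of the path to a charge of -0.03 e on N2 at the transition state.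

B: And the bonds themselves, how far have they come?

A: The two that break stand at a C4-N9 bond order of 0.55 and an N2-C3 bond order of 0.58. The six-membered ring in the making shows a C4-N5 bond order of 1.25, a C3-N1 bond order of 1.27 and an N1-N5 bond order of 1.56. The departing pair has an N9-N2 bond order of 2.34.

B: Put that on a scale from reactant to product.

A: C4-N9 stands at 42% of its change in bond order, and N2-C3 stands at 40% of its change in bond order. The two breaking bonds have made 41% of their change in bond order on average. Along the path the bonds change in one stage, and along the path C4-N9 and N2-C3 change together.

B: What kind of transition state does that make it?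

A: The blind forecast that the transition state would be early does not hold: this is a central transition state.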